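The forecaster could see drawn structures and the list of bonds that change; it could see no energy and no length. The drawing reads: `c1(ccc(cc1)/[N:3]=[CH:11]/c1c(nccc1)-c1ccccc1)F.C1C[C@H]([N:6]([C:10]2CCCC[CH:1]=2)C1)[C:2](=O)[OH:9]>>n1cccc([C@@H:11]([NH:3]c2ccc(F)cc2)[C@H:1]2/[C:10](CCCC2)=[N+:6]2/[C@H]([C:2]([O-:9])=O)CCC2)c1-c1ccccc1`. The drawing shows an addition of a proline enamine to an imine. Read from left to right, the substrate has N3 doubly bonded to C11, and the cyclohexanone proline enamine has C10 doubly bonded to C1, with N6 on C10 and H9 on O9. C11-C1 forms, N3-H9 forms and H9-O9 breaks. C10-C1 turns into a single bond, N6-C10 becomes a double bond, and N3-C11 becomes single. The product carries a positive charge on N6 and a negative charge on O9. None of this says how high the barrier is or how long the changing bonds are at the transition state, and those are the things that must be known.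

The forecaster reasoned that C1 would attack C11 while the acid group delivered H9 to N3. It argued that the gas phase would offer nothing to stabilise separated charge. It reasoned that the proton transfer should therefore be coupled closely to the attack. The forecaster judged the imine moderately activated by the pyridine ring on C11 and the fluoroaryl group on N3. It expected lost conjugation in both partners to cost energy, and it concluded that the barrier should be that of a typical acid-assisted enamine addition. The forecaster expected C11-C1 to be clearly bonding at the saddle point. It expected H9-O9 to be stretched well beyond a normal hydroxyl length, since the proton transfer should be nearly balanced in a developing ion pair.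

Before any number can be trusted, its setting has to be named. A neural network potential named OrbMol v2 yielded both energies and geometries. Barriers count from the complex of both partners, as gas-phase electronic energy.

What is the barrier? The computation yields a 14.9 kcal/mol barrier. The blind guess of 13.0 kcal/mol for the barrier proved 1.9 kcal/mol too low. And how do the two sides of the step compare? The step has a reaction energy of 1.2 kcal/mol, between the two end minima. Only one starting conformer and arrangement of the partners was followed.

Lengths and bond orders come next. GFN2-xTB supplied the bond orders, of Wiberg's kind.

What separates C11 from C1 at the saddle point? The optimised structure has C11-C1 measuring 2.25 Å in the transition structure. The forecast of 2.05 Å for C11-C1 was 0.20 Å too short. The product has C11-C1 of length 1.59 Å at the product end.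

What do the bond orders say around the reacting carbons? The saddle point carries a bond order of 0.29 for C11-C1 in the transition state and a bond order of 1.36 for N3-C11. The enamine side shows a bond order of 1.41 for C10-C1 and a bond order of 1.32 for N6-C10, and the carboxyl side shows a bond order of 1.41 for O9-C2.

Which atom holds H9 in the transition structure? Its two contacts carry a bond order of 0.79 for N3-H9 and a bond order of 0.10 for H9-O9. The distances speak to the same question: the saddle point has an N3-H9 distance of 1.05 Å in the transition structure, and the product has N3-H9 measuring 1.02 Å at the product end.

One bond remains, H9-O9. The reactant has H9-O9 measuring 0.98 Å at the path's start. At the saddle point the calculation finds an H9-O9 separation of 1.61 Å in the transition state. The guess of 1.20 Å for H9-O9 was 0.41 Å too short. The potential approximates ωB97M-V with def2-TZVPD. A shift fitted to DFT on like steps lowered the energy of the saddle point by three tenths of a kcal/mol. The electronic energies hold no zero-point energy, and a hydrogen moves in this step.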